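`[CH2:3]=[O+:7][O-:8].CC(C)(C)[CH:4]=[CH2:2]>>CC(C)(C)[CH:4]1[CH2:3][O:7][O:8][CH2:2]1`

`[CH2:3]=[O+:7][O-:8].CC(=O)N(C)[CH:4]=[CH2:2]>>CC(=O)N(C)[CH:4]1[CH2:3][O:7][O:8][CH2:2]1`

Taken from left to right as drawn, each of the two reactions is a 1,3-dipolar cycloaddition of a carbonyl oxide to an alkene.

The tert-butyl member and the acetyl(methyl)amino member share one left-hand partner, the carbonyl oxide, a chain of three atoms in which C3 is double-bonded to O7, O7 carries a formal positive charge and O8 a formal negative charge. Beside it stands an alkene with a double bond between C4 and C2, where C2 is a methylene end and C4 bears the substituent. The right-hand side of each member is a single molecule, a five-membered ring of C4, C3, O7, O8 and C2. In both members C3-C4 and O8-C2 are new bonds, C3-O7 drops to a single bond, C4-C2 drops to a single bond, and the two formal charges are gone. The one group that is changed sits on C4, an atom whose bonds change, on both sides of the reaction. In the tert-butyl member it is a tert-butyl group, joined to C4 through its quaternary carbon. In the acetyl(methyl)amino member it is joined to C4 through nitrogen, and that nitrogen carries a methyl group and an acetyl group.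

What is compared throughout is the reaction energy at B3LYP-D3(BJ)/def2-SVP in the gas phase; lower means further towards the negative; at 1.0 kcal/mol or less apart, two reaction energies are too close to call; for both members the reaction energy is taken between the separate, relaxed molecules of the two sides, right-hand side less left-hand side; reactants and products keep the structures optimised at B3LYP-D3(BJ)/def2-SVP, where their harmonic frequencies are computed as well; the conditions behind a free energy are an ideal gas at 1 atm for each molecule, and 298.15 K; both reactions join two molecules into one; the entropy lost with the free motion of two molecules enters only the free energy, with a plus sign.

In electronic energy the tert-butyl member shows a reaction energy of -66.7 kcal/mol, the acetyl(methyl)amino member one of -61.6 kcal/mol: the tert-butyl member is lower in reaction energy by 5.1 kcal/mol.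

Taken in free energy, the reaction energy is -48.4 kcal/mol in the tert-butyl member's case and -44.3 kcal/mol in the acetyl(methyl)amino member's; the two differ by 4.1 kcal/mol, with the tert-butyl member the lower.

Subtracting the tert-butyl member's reaction energy from the acetyl(methyl)amino member's gives the energy of a formal exchange: the acetyl(methyl)amino member's reaction forwards, the tert-butyl member's backwards.

The tert-butyl member's reaction energy shifts by +18.3 kcal/mol between electronic energy and free energy; the acetyl(methyl)amino member's shifts by +17.3 kcal/mol; with its sign, the difference is +5.1 kcal/mol before and +4.1 kcal/mol after the change, 1.0 kcal/mol apart.

In this class, where 196 pairs of 175 reactions are counted, this change of the kind of energy shifts a reaction energy by 17.9 kcal/mol and the difference within a pair by 0.4 kcal/mol, median sizes; in eight pairs out of ten the difference changes by at most 0.8 kcal/mol; for the 136 pairs that can be ranked in electronic energy, the ranking in free energy is the same in 121, reversed in none and too close to call in 15; the pairs counted for the class include this pair.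

On a further pair from this class, take the difference as it stands in electronic energy and use that value in free energy: eight pairs out of ten stay within 0.8 kcal/mol; of the 136 ranked pairs the ranking survives in 121; for a single reaction energy the median shift is 17.9 kcal/mol: at least twice a difference's 0.4 kcal/mol; agreement between the two settings is counted; the accuracy of the harmonic treatment is a separate matter.

Carried over unchanged, this pair's difference would be off by 1.0 kcal/mol, outside the 0.8 kcal/mol allowed; the ranking is the same both times: the tert-butyl member lies lower in electronic energy and in free energy.

How often such an estimate holds was counted on some computed cases of the class; for further cases it may hold less often.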